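The forecaster thought at once of the groups that the two molecules carry. The step as drawn is `CC(C)(C)[CH:1]=[N+:3]=[N-:2].C1COC([C:9]#[CH:4])O1>>CC(C)(C)[C@H:1]1[N:3]=[N:2][C:9](C2OCCO2)=[CH:4]1`. The step drawn here, read from left to right, is a 1,3-dipolar cycloaddition of a diazo compound to an alkyne. Partner A is `CC(C)(C)[CH:1]=[N+:3]=[N-:2]`, which bears C1, N2 and N3, and partner B is `[CH:4]#[C:9]C1OCCO1`, which bears C4 and C9. C1 carries a tert-butyl group. C9 carries a five-membered ring with two oxygen atoms, and C4 is the alkyne carbon that bears hydrogen. Two bonds form, C1-C4 and N2-C9, and the product holds a new ring of five atoms: C1, N3, N2, C9 and C4.

The forecaster reasoned that the tert-butyl group would push up the highest occupied orbital of partner A. The forecaster judged that the ring on C9 would act only as a mild acceptor. The forecaster inferred a figure for the barrier from these two effects.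

What of the geometry at the saddle point? The forecaster expected C1, the nucleophilic end of partner A, to bond to C4, the more electrophilic end of partner B. The forecaster reasoned that the main orbital interaction would bring C1-C4 to the shorter distance at the transition state. The forecaster argued that N2-C9 would stay longer because N2 should be the less nucleophilic end. The forecaster concluded that an exothermic step should have an early transition state, with both forming bonds still long.

How high is the climb? What follows is electronic energy at ωB97M-V/def2-TZVP on geometries from B3LYP-D3(BJ)/def2-SVP in the gas phase, with each barrier counted from the complex of the two partners, wherever nothing else is named. The path has a single stage. The calculation gives a barrier of 16.8 kcal/mol above the complex of the two partners, in electronic energy at ωB97M-V/def2-TZVP//B3LYP-D3(BJ)/def2-SVP in the gas phase. The blind forecast of 16.0 kcal/mol for the barrier in electronic energy above the complex of the two partners at ωB97M-V/def2-TZVP//B3LYP-D3(BJ)/def2-SVP in the gas phase was 0.8 kcal/mol too low, which counts as a hit. The far end of the step brings a reaction energy that comes to -57.1 kcal/mol between the minima at the two ends of the path, in electronic energy at ωB97M-V/def2-TZVP//B3LYP-D3(BJ)/def2-SVP in the gas phase.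

Where do the frontier orbitals of the two molecules lie? Partner A has the HOMO of partner A at -5.7 eV at B3LYP-D3(BJ)/def2-SVP and the LUMO of partner A at -1.2 eV at B3LYP-D3(BJ)/def2-SVP. Partner B has the HOMO of partner B at -7.3 eV at B3LYP-D3(BJ)/def2-SVP and the LUMO of partner B at 0.6 eV at B3LYP-D3(BJ)/def2-SVP. Across the pair, the gap from the HOMO of partner A to the LUMO of partner B at B3LYP-D3(BJ)/def2-SVP, 6.3 eV, and the gap from the HOMO of partner B to the LUMO of partner A at B3LYP-D3(BJ)/def2-SVP, 6.1 eV, are about the same.

Now the two forming bonds. The optimised structure of the saddle point has a C1-C4 distance of 2.26 Å at the transition state. The forecast of 2.20 Å for C1-C4 was 0.06 Å too short, which counts as a hit. The same structure has an N2-C9 distance of 2.35 Å. On this bond, the forecast of 2.42 Å for N2-C9 was 0.07 Å too long, which counts as a hit. The finished ring has a C1-C4 distance of 1.49 Å at the product end of the path and an N2-C9 distance of 1.43 Å.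

Which way has charge moved at the saddle point? By bond order is meant the Wiberg bond order in the IAO basis, by charge the IAO charge, at B3LYP-D3(BJ)/def2-SVP. Partner A has given up 0.13 e of charge at the transition state, and partner B has taken up 0.13 e of charge at the transition state.

How far have the bonds travelled by then? The new links show a C1-C4 bond order of 0.30 at the transition state and an N2-C9 bond order of 0.23. Within the old framework, the saddle point has a C1-N3 bond order of 1.32, a C4-C9 bond order of 2.57 and an N3-N2 bond order of 2.28. As a share of the whole change, C1-C4 stands at 29% of its change in bond order, and N2-C9 stands at 21% of its change in bond order. On average the two forming bonds stand at 25% of their change in bond order. On the place of the saddle point along the path, the blind forecast that the transition state would be early holds: the transition state is early.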